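`CO[c:1]1oc(=O)[cH:10][cH:9][cH:3]1.FC(F)(F)[C:6]#[CH:5]>>CO[C@:1]12OC(=O)[C@H:10]([CH:9]=[CH:3]1)[CH:5]=[C:6]2C(F)(F)F`

`CO[c:1]1[cH:3][cH:9][cH:10]c(=O)[o:2]1.CO[C:6]#[CH:5]>>CO[C@@:1]12[CH:3]=[CH:9][C@@H:10](C(=O)[O:2]1)[CH:5]=[C:6]2OC`

Each of the two reactions drawn here, read from left to right, is a Diels-Alder reaction of a 2-pyrone with an alkyne.

What stays the same in the trifluoromethyl member and the methoxy member is the pyrone: a six-membered ring holding one oxygen, with a lactone carbonyl carbon on one side of that oxygen and a methoxy-bearing carbon on the other. The methoxy-bearing carbon is C1. Going round the ring from C1, away from the oxygen, you meet C3, C9 and C10, and C10 is bonded to the carbonyl carbon. The partner in each member is a terminal alkyne: C5 carries the hydrogen and C6 carries the substituent.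

Two bonds form in each reaction: C10-C5 and C1-C6. No bond breaks. The pyrone reacts across C1 and C10, the ends of its diene, and the alkyne reacts across C5 and C6. C1-C3 and C9-C10 drop to single bonds, C9-C3 rises to a double bond, and the triple bond C5-C6 becomes a double bond.

The one change is the group on C6: a trifluoromethyl group in the trifluoromethyl member, a methoxy group in the methoxy member. It sits directly on an atom that gains a bond, attached through carbon in the trifluoromethyl member and through oxygen in the methoxy member.

Each product is a bridged bicyclic lactone with C1 and C10 as bridgeheads. Three bridges of two atoms link them: the lactone oxygen with the carbonyl carbon, C3 with C9, and C6 with C5. C1 keeps its methoxy group and its ring oxygen.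

One set of geometries, from the gas phase, serves both media; which barrier is the lower is said only for gaps over 1.0 kcal/mol; the two barriers have the same kind of zero: the separated molecules; the numbers compared are electronic energies at B3LYP-D3(BJ)/def2-SVP.

The barriers in the gas phase are 14.8 kcal/mol for the trifluoromethyl member and 19.4 kcal/mol for the methoxy member; between the two lies a gap of 4.6 kcal/mol, the trifluoromethyl member being the lower.

In a conductor-like polarizable continuum model of toluene one finds a barrier of 15.6 kcal/mol for the trifluoromethyl member and of 20.4 kcal/mol for the methoxy member, a gap of 4.8 kcal/mol with the trifluoromethyl member as the lower.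

The trifluoromethyl member's barrier moves by +0.8 kcal/mol from the gas phase to the conductor-like model of toluene, the methoxy member's by +1.0 kcal/mol; with its sign, as the methoxy member's barrier less the trifluoromethyl member's, the gap reads +4.6 kcal/mol and then +4.8 kcal/mol: a move of 0.2 kcal/mol.

With 533 pairs of 315 reactions of this class counted, by size, the median move is 0.7 kcal/mol for a barrier and 0.2 kcal/mol for a gap, and eight gaps of ten move by 0.5 kcal/mol or less; where the gap is called in the gas phase, in 344 pairs, the order holds in the conductor-like model of toluene in 320, turns in none and is too close to call in 24; this pair is one of those counted.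

As for a further pair of this class, the gap in the gas phase stands for the gap in the conductor-like model of toluene, give or take 0.5 kcal/mol in eight cases of ten; a barrier by itself moves by 0.7 kcal/mol in the median, at least twice as far as a gap (0.2 kcal/mol); these numbers are on the change of medium alone, not on how true the continuum model is.

The gap of this pair moves by 0.2 kcal/mol, which lies within the 0.5 kcal/mol that covers eight cases of ten; the order of the two holds, with the trifluoromethyl member the lower in the gas phase as in the conductor-like model of toluene.

How often such an estimate holds was counted on some computed cases of the class; for further cases it may hold less often.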